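Start with what sits on the reacting atoms. On the left stands the simplest alcohol, `[CH3:9][OH:5]`: C9 carries three hydrogens, H9 among them, and O5 carries H5. Its partner is an imine, `[CH2:7]=[N:8]c1ccccc1F`, with C7 as a bare methylene end joined by a double bond to N8. N8 in turn sits on a benzene ring, and the ring has a fluorine on the carbon next door to the one holding N8. The whole change as drawn is `[CH3:9][OH:5].Fc1ccccc1[N:8]=[CH2:7]>>[CH2:9]=[O:5].Fc1ccccc1[NH:8][CH3:7]`. As drawn, from left to right, this step is an uncatalysed transfer of two hydrogens from an alcohol to an imine. On the right of the arrow stand formaldehyde, `[CH2:9]=[O:5]`, and the amine `[CH3:7][NH:8]c1ccccc1F`, where N8 bears the former H5 and C7 has turned into a methyl group carrying the former H9.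

The bookkeeping is plain. Two bonds form, H9-C7 and H5-N8, and two break, H9-C9 and O5-H5. C9-O5 rises to a double bond and C7-N8 drops to a single bond. H9 goes from carbon to carbon and H5 from oxygen to nitrogen. What a chemist wants from this is the price of moving those two hydrogens with nothing else in the pot.

To put numbers on it, the level is B3LYP-D3(BJ)/def2-SVP in the gas phase and the energies are given in electronic energy, unless something else is named; a barrier is counted from the complex of the two partners. Throughout, bond orders are Wiberg bond orders in the IAO basis. The path runs in one stage.

Take H9 and H5 and the four bonds that involve them: at 5% of the stretch of the path in which the bonds change the electronic energy at B3LYP-D3(BJ)/def2-SVP in the gas phase is 12.8 kcal/mol above the complex of the two partners, with H9-C7 at 1.91 Å (bond order 0.06), H5-N8 at 1.61 Å (0.15), H9-C9 at 1.11 Å (0.90), O5-H5 at 0.99 Å (0.72).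

Where does the transition state lie on this stretch? The transition state lies at 47% of the stretch of the path in which the bonds change.

How high is that transition state? The calculation gives a barrier in electronic energy above the complex of the two partners at B3LYP-D3(BJ)/def2-SVP in the gas phase that comes to 29.6 kcal/mol, next to a barrier in electronic energy above the complex of the two partners at ωB97M-V/def2-TZVP//B3LYP-D3(BJ)/def2-SVP in the gas phase that comes to 35.1 kcal/mol.

How far have the bond changes come there? Judged by how far the bond changes have come at the transition state, 49% on average (under 40% early, over 60% late), the transition state is central; the per cent of the stretch says where it lies on the way, which is another measure.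

What are the lengths and bond orders of the four bonds at that point? At 47% of the stretch of the path in which the bonds change the electronic energy at B3LYP-D3(BJ)/def2-SVP in the gas phase is 29.6 kcal/mol above the complex of the two partners, with H9-C7 at 1.51 Å (bond order 0.35), H5-N8 at 1.16 Å (0.57), H9-C9 at 1.28 Å (0.59), O5-H5 at 1.33 Å (0.32).

Then take H9-C7 and H5-N8 once more, with H9-C9 and O5-H5 beside them: at 100% of that stretch the energy is 7.3 kcal/mol, with H9-C7 at 1.12 Å (bond order 0.88), H5-N8 at 1.02 Å (0.85), H9-C9 at 1.90 Å (0.06), O5-H5 at 1.79 Å (0.05). At 100% of that stretch the path is not yet at its end: the energy there lies 10.5 kcal/mol above the minimum at the product end of the path. The step comes out with a -3.2 kcal/mol reaction energy in electronic energy between the minima at the two ends of the path at B3LYP-D3(BJ)/def2-SVP in the gas phase.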